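A: Start from the drawing: `C[C@@H:6]1[CH:1]=[C:5](c2ccccn2)[CH2:2][C:3](=O)[O:4]1>>C/[CH:6]=[CH:1]\[C:5](c1ccccn1)=[CH2:2].O=[C:3]=[O:4]`. The reactant is a six-membered ring holding an ester group, with O4 as the ring oxygen and C3 as the carbonyl carbon. C6, joined to O4, carries a methyl group and one hydrogen, and it is the stereocentre of the ring. C5 carries a heteroaryl ring with one nitrogen, attached through the carbon next to that nitrogen. C2 is a methylene group between C5 and the carbonyl carbon C3, and C1 carries one hydrogen and a double bond to C5.

B: Where does the ring come apart?

A: At C2-C3 and at C6-O4. Both bonds break, and C3 leaves with O4 and the carbonyl oxygen as carbon dioxide. The four carbons C2, C5, C1 and C6 stay joined as a chain.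

B: C2 and C6 each lose a ring partner. What becomes of the bonds along that chain?

A: C2-C5 rises to a double bond. C1-C6 rises to a double bond. C1-C5 drops to a single bond. In the departing fragment, O4-C3 rises to a double bond. The chain is now a diene, with the heteroaryl ring on the inner carbon C5 and the methyl group on the end carbon C6.

B: And the stereocentre at C6?

A: It is gone: C6 is an alkene carbon in the product, and the double bond to C1 is drawn with the methyl group and C5 on the same side.

B: Read from the product side, is this a Diels-Alder addition of carbon dioxide?

A: As drawn, yes: the diene ends C2 and C6 bond to C3 and O4, so the forward step is a retro-Diels-Alder cleavage.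

B: Each number in a solvent rests on single points at the gas-phase geometries, in electronic energy at B3LYP-D3(BJ)/def2-SVP, and is set against the gas phase; the barrier is counted from the minimum at the reactant end of the path; up to 0.5 kcal/mol counts as about the same.

A: For this ring cleavage the calculation finds a barrier of 42.0 kcal/mol in the gas phase.

B: Acetonitrile lowers the barrier by 3.1 kcal/mol in the conductor-like model and lowers it by 2.3 kcal/mol in SMD.

A: Toluene lowers the barrier by 1.6 kcal/mol in the conductor-like model and lowers it by 1.0 kcal/mol in SMD.

B: In the conductor-like model the barrier comes out 1.5 kcal/mol lower in acetonitrile than in toluene.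

A: By charge is meant the IAO charge.

B: The labelled atoms are the six ring atoms as drawn, C1, C2, C3, O4, C5 and C6: C2-C3 and C6-O4 break, C2-C5, C1-C6 and O4-C3 rise to double bonds, and C5-C1 drops to a single bond.

A: At the transition state the labelled atoms bear 0.20 e more charge, signs aside, than at the reactant end of the path.

B: Take 100 steps computed alike whose labelled atoms bear over 0.10 e more charge, signs aside, at the transition state: acetonitrile in the conductor-like model lowers the barrier in 64 of them, leaves it about the same in 20 and raises it in 16; this step is among the 64 with the lower barrier; in SMD acetonitrile lowers this step's barrier.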